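Note to self: this one is all about a methyl and an ethyl group, so read the structures slowly. In `C[CH:1]=[N+:8]=[N-:4]` the carbon end C1 carries a methyl group and one hydrogen. The central N8 bears the formal plus charge and carries no group, and the far end N4 is a bare nitrogen with the formal minus charge. In `CC[C:9]#[C:5]C` the triple bond joins C5, which carries a methyl group, to C9, which carries an ethyl group. Each alkyne carbon therefore has one alkyl group, and the two groups differ by a single carbon.

The diazo compound has two ends and the alkyne has two carbons, so two pairings are possible. Path 1 is `C[CH:1]=[N+:8]=[N-:4].CC[C:9]#[C:5]C>>CC[C:9]1=[C:5](C)[C@H:1](C)[N:8]=[N:4]1`: C1-C5 forms and N4-C9 forms. Path 2 is `C[CH:1]=[N+:8]=[N-:4].CC[C:9]#[C:5]C>>CC[C:9]1=[C:5](C)[N:4]=[N:8][C@H:1]1C`: C1-C9 forms and N4-C5 forms. Both drawn products are rings of five atoms, built from C1, N8, N4 and the two alkyne carbons. In both, C1-N8 drops to a single bond, and the triple bond between C5 and C9 becomes the ring's double bond. C1 keeps its methyl group and its hydrogen in each product and is a stereocentre. The two products differ in one thing: the ethyl-bearing carbon is bonded to N4 in the path 1 product and to C1 in the path 2 product.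

Which pairing should have the lower barrier? A methyl and an ethyl group should polarise the triple bond very slightly. The forecaster reasoned that the ethyl group would be a marginally better donor, and that this would leave C5 slightly more attractive to the carbon end of the diazo compound, but that second step is probably mistaken, since a better donor on C9 should make C5 more electron-rich and the carbon end is the nucleophilic one. The forecaster pictured C1 as the larger end of the dipole and N4 as the bare one. Path 1 should keep the ethyl group next to the unencumbered N4, while path 2 would bring it against the methyl group on C1. The forecaster judged that both effects would point toward path 1 and that both would be small. The forecaster thought that the forming bonds would be long enough to keep such contacts soft. The forecaster expected that the two barriers would lie about level, with path 1 a shade lower.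

Unless something else is named, an energy here is an electronic energy at ωB97M-V/def2-TZVP on geometries from B3LYP-D3(BJ)/def2-SVP in the gas phase and a barrier is counted from the separated molecules. On the two barriers themselves, the blind forecast that the two barriers would come out about the same holds: the barrier in electronic energy above the separated molecules at ωB97M-V/def2-TZVP//B3LYP-D3(BJ)/def2-SVP in the gas phase on path 1, 17.5 kcal/mol, and that on path 2, 17.3 kcal/mol, are about the same.

Now the saddle points, where the reacting atoms form a ring of five atoms on each path. Path 1 has C1-C5 at 2.28 Å and N4-C9 at 2.32 Å at the transition state of path 1. Path 2 has C1-C9 at 2.27 Å and N4-C5 at 2.34 Å at the transition state of path 2.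

How far have the bonds come by then? For that question, the bond orders are of Wiberg's kind, in the IAO basis, at B3LYP-D3(BJ)/def2-SVP. The two paths are about the same in the mean share of their change in bond order that the two forming bonds have made and the synchronicity, all at the transition state. The transition state is early in both paths.

Back at the fork, the gap is the thing to write down: the barrier in electronic energy above the separated molecules at ωB97M-V/def2-TZVP//B3LYP-D3(BJ)/def2-SVP in the gas phase of path 2 and that of path 1 lie 0.2 kcal/mol apart, which counts as about the same. Path 2 and path 1 lie too close to name a winner.

What about the two ring products? The reaction energy in electronic energy between the separate, relaxed molecules of the two sides at ωB97M-V/def2-TZVP//B3LYP-D3(BJ)/def2-SVP in the gas phase on path 1, -58.4 kcal/mol, and that on path 2, -58.2 kcal/mol, are about the same.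

One more line for later reference, on the geometry step: the barrier in electronic energy above the separated molecules at B3LYP-D3(BJ)/def2-SVP in the gas phase on path 1, 14.4 kcal/mol, and that on path 2, 14.1 kcal/mol, are about the same.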